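We take the step as it stands on the board: `[CuH:1]<-1<-2(<-[P:4](C(C)C)(C(C)C)CC[P]2(C(C)C)C(C)C)<-[CH:5](CSc2nncc3c(C)nc(n32)C)=[CH2:2]1>>[Cu:1]<-1(<-[P:4](C(C)C)(C(C)C)CC[P]1(C(C)C)C(C)C)[C@@H:5](CSc1nncc2c(nc(C)n21)C)[CH3:2]`. As drawn, C2-H1 forms, and Cu1-H1 and Cu1-C2 break. What happens here is the shift of a hydride from copper to the end carbon of a bound alkene. Reading the metal, we find Cu1 carrying the hydride H1 and the alkene C5-C2, with P4 and its partner phosphorus holding a chelate ring on copper. The ligands on Cu1 at the start include bis(diisopropylphosphino)ethane. An arrow in the drawing marks a ligand atom that lends electrons to the metal, and neighbouring carbons with arrows are held side-on as one unit. C5 also carries a methylene group, and a sulfur atom links that group to a fused nitrogen-rich aromatic ring system with methyl groups on it. On the far side of the step we read an alkyl copper: C5 holds Cu1, and C2 ends as a methyl group. Both energies and geometries were taken from OrbMol v2 (a neural network potential); OrbMol v2 aims to copy ωB97M-V/def2-TZVPD, and a small network trained at that level on similar steps corrected both geometries and energies. Now we put our open questions on the board. Which way does the hydrogen add across the alkene? The drawing set the direction of addition, the calculation did not find it, and the direction that puts Cu1 on C2 is not part of this account. Does any other group get a turn? No other reactive group of the molecule was tested. Which spin state do we assign? All three points were computed with paired spins, as a singlet. We follow the moving hydrogen first. Cu1-H1 is 1.59 Å before the step and 1.61 Å at the transition state. C2-H1 runs from 1.65 Å in the transition state to 1.10 Å after the step. Then we turn to the carbon that lets go of the metal. Cu1-C2 measures 2.10 Å at the saddle, against 2.11 Å before the step and 3.00 Å after the step. Along the alkene carbons, we read the next set. Before the step C5-C2 is 1.37 Å, at the saddle point 1.43 Å, after the step 1.53 Å. We finish the shape with the remaining contacts. After the step Cu1-C5 reads 2.00 Å. At the saddle point Cu1-P4 is 2.25 Å, after the step 2.28 Å. Now we write the energies beside the drawing. The measure is gas-phase electronic energy, from the first minimum. The hydride shift must clear a 10.0 kcal/mol barrier. The barrier is that of a single initial conformer. Counted from the start, the final form is 16.6 kcal/mol lower. Going backwards, we face a return barrier of 26.6 kcal/mol. The electronic energies hold no zero-point energy, while a hydrogen moves in this step. The other steps of the cycle were not computed.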